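Which bonds have to be made and broken, atom by atom, in `C[C:5](=[O:2])[O:7][C@:3](C)(C=O)[CH3:9]>>C[C:5]([OH:2])=[O:7].C[C:3](C=O)=[CH2:9]`?

As drawn, from left to right, this step is an ester pyrolysis (syn elimination of an acid from a carboxylic or carbonic ester).

What is the starting molecule? It is an ester of acetic acid. The acyl carbon C5 bears a methyl group and is double-bonded to O2, and it is single-bonded to O7. O7 links this acyl part to C3. No atom in the molecule carries a formal charge.

What sits on C3? This carbon bears no hydrogen. Besides O7 it has three carbon neighbours: the methyl carbon C9, a second methyl group and a formyl group. C9 carries three hydrogens, and H9 is the one among them that moves.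

Which single bonds change? One bond forms and two break. H9-O2 forms, so the carbonyl oxygen of the ester takes up the hydrogen. H9-C9 breaks, and C3-O7 breaks, so the ester oxygen parts from the carbon skeleton.

What happens to the bonds that stay? C9-C3 rises to a double bond. O7-C5 rises to a double bond, and C5-O2 drops to a single bond. The two oxygens of the acyl part thus exchange their roles: O2 ends as the hydroxyl oxygen and O7 as the carbonyl oxygen.

What comes out? Two molecules leave the step. One is acetic acid, `C[C:5](=[O:7])[OH:2]`, with the former H9 on O2. The other is the unsaturated aldehyde `[CH2:9]=[C:3](C)C=O`, in which C3 still bears the methyl group and the formyl group. Its formyl group now stands directly next to the new double bond, and C9 has become a methylene end.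

What links the reacting atoms on the way? At the saddle point H9, O2, C5, O7, C3 and C9 form a ring of six atoms, and the formyl group is turned s-cis to the forming C9-C3 double bond.

Energies are electronic, at B3LYP-D3(BJ)/def2-SVP in the gas phase, counted from the minimum at the reactant end of the path; how far a bond has come means the share made of its change in Wiberg bond order between the path's two ends.

The step has a barrier of 41.2 kcal/mol and a reaction energy of +9.0 kcal/mol.

The saddle point has H9-O2 at 1.36 Å (bond order 0.32), H9-C9 at 1.28 Å (bond order 0.51) and C3-O7 at 2.10 Å (bond order 0.28).

52%: so far, on the mean, the three forming and breaking bonds have come at the saddle point; over 208 steps of the class, computed alike, the median is 53%, and the middle eight tenths run from 50% to 55%: this step lies inside that span.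

Of these steps the half with a reaction energy of +8.8 kcal/mol or under has its saddle points at a median of 52%, the other half at 53%: within a point of each other: in this class the two halves do not part; this step is of the more uphill half.

Its class beside two others computed alike, in the order of their median reaction energies; each gives that median and the median of how far the bonds have come at the saddle points: 66 steps of the kind a 1,3-dipolar cycloaddition of a carbonyl oxide to an alkene: -52.5 kcal/mol, 21%; 59 steps of the kind a 1,3-shift of boron from carbon to oxygen in an alpha-boryl ketone: -13.4 kcal/mol, 52%; this step's own class, 208 steps: +8.8 kcal/mol, 53%.

Eight of ten or more of the steps of this step's class keep within 3 points of its median; allow for as much on a next step of the class.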